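Look at the reactant, `C=[C:9](C)[C:2](C)(C)[CH:7]=[C:3]=O`, and read off what sits around the reacting atoms. C2 is a quaternary carbon: it bears two methyl groups, the isopropenyl carbon C9 and the ketene carbon C7. C9 is itself part of a carbon-carbon double bond and bears a methyl group and a terminal methylene. C7 carries one hydrogen and is doubly bonded to C3, and C3 is doubly bonded to oxygen. That is a ketene with an isopropenyl group held on the carbon next to it.

Now the product, `C=[C:9](C)[C:3](=O)[CH:7]=[C:2](C)C`. What has changed? C9 stands on C3, which is now a ketone carbonyl carbon, and C2 keeps its two methyl groups and is doubly bonded to C7. In bonds: C9-C2 breaks. C3-C9 forms. C3-C7 drops to a single bond. C2-C7 rises to a double bond. The isopropenyl group has changed its place from one end of the three-carbon unit C2, C7, C3 to the other, and its own double bond is drawn the same on both sides.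

Which atoms are involved at the saddle point? C9, C2, C7 and C3, so the reacting atoms form a ring of four. You have two questions to ask of that ring. How long are the breaking and the forming bond there? And how much of its change has each made?

On the lengths, the calculation gives a clear answer: C3-C9 at the transition state, 1.74 Å, is shorter than C9-C2, 2.05 Å.

For the second question you need a definition: the bond orders are of Wiberg's kind, in the IAO basis and the charges are IAO charges, at B3LYP-D3(BJ)/def2-SVP on the data set's geometries. On the breaking bond the calculation finds that C9-C2 has made 55% of its change in bond order at the transition state, and on the forming bond that C3-C9 has made 65% of its change in bond order. What about the two bonds of the backbone? There the calculation gives a C3-C7 bond order of 1.47 and a C2-C7 bond order of 1.15. And which side does the saddle point look like? By the calculation, on average the two forming and breaking bonds stand at 60% of their change in bond order, and this is a late transition state.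

How is charge spread over the carbons between which the group changes its place? The calculation puts a charge of 0.33 e on C3 at the transition state, a charge of 0.19 e on C2 and a charge of -0.05 e on C9.

Only now do you ask about heights. A word on conventions: energies are given in electronic energy at B3LYP-D3/TZVP in the gas phase, unless something else is named, and a barrier is counted from the reactant as the data set optimised it on its own. The RGD1 data set gives the energies, at B3LYP-D3/TZVP; ours, on the set's geometries, are the bond orders and charges, at B3LYP-D3(BJ)/def2-SVP; the set assigned the saddle point to this reaction with a trained classifier, and it reports no path followed from it at a DFT level. The data set lists this step in the opposite direction: the side told here as the reactant is the one that it lists as the product, and the barrier told here is counted from the data set's own energies of the saddle point and of that side.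

How high is the saddle point with its ring of four? The calculation gives a barrier of 68.4 kcal/mol in electronic energy at B3LYP-D3/TZVP in the gas phase (above the reactant as the data set optimised it on its own). How do ketene and ketone compare? The calculation gives a reaction energy in electronic energy at B3LYP-D3/TZVP in the gas phase (between the molecules of the two sides, each as the data set optimised it on its own) that comes to -11.6 kcal/mol. And the way back? For that the calculation gives an 80.0 kcal/mol reverse barrier in electronic energy at B3LYP-D3/TZVP in the gas phase (above the product as the data set optimised it on its own).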